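The groups on the reacting atoms can be read straight from the drawing: `c1cncc([C:4]#[CH:3])c1.C[S:7][OH:5]>>C[S@:7]([C:4](c1cccnc1)=[CH2:3])=[O:5]`. As drawn, from left to right, this step is a syn addition of a sulfenic acid to an alkyne over five centres, giving the vinyl sulfoxide.

In the alkyne, C4 is the inner carbon. It carries the pyridine ring, joined at a ring carbon that is one atom removed from the ring nitrogen. C3 is the outer carbon and carries one hydrogen of its own. The partner is methanesulfenic acid, in which S7 bears a methyl group and O5, and O5 bears H5. The C4-S7 bond forms at the carbon that holds the ring. H5 passes from O5 to C3: the O5-H5 bond breaks and the C3-H5 bond forms. The C3-C4 triple bond of the alkyne becomes a double bond. C3 ends as a terminal methylene carbon with two hydrogens. In the product, S7 bears the methyl group, C4 and O5, the sulfur-oxygen bond is drawn double, and S7 is drawn with a defined configuration.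

A solvent model enters by single points alone, on the geometries optimised in the gas phase; every barrier here is an electronic energy at B3LYP-D3(BJ)/def2-SVP; the zero of every barrier is the separated molecules. For this step the calculation gives a barrier of 6.2 kcal/mol in the gas phase and of 9.2 kcal/mol in a conductor-like polarizable continuum model of acetonitrile, a shift of +3.0 kcal/mol with the change of medium. Across the 338 steps counted in this class, this change of medium moves the barrier by +3.0 kcal/mol in the median; +2.3 kcal/mol to +3.7 kcal/mol covers eight of ten steps; this step belongs to those counted and lies within that span. If a further step of this class is in question, add 3.0 kcal/mol to the value in the gas phase, and the result estimates that step's barrier in the conductor-like model of acetonitrile; the margin on that is 0.7 kcal/mol (so far does the span reach from its median); the margin is on the shift alone, not on how true the continuum model is. For the step at hand, 6.2 kcal/mol plus 3.0 kcal/mol gives 9.2 kcal/mol, the very value computed in the conductor-like model of acetonitrile, to the tenth; the barrier in the gas phase, left as it is, lies 3.0 kcal/mol from the value computed in the conductor-like model of acetonitrile.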